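Groups on the reacting atoms, read straight off the drawing: `F[C:8]F.C[C:3]1=[CH:9]C1>>C[C@@:3]12C[C@@H:9]1[C:8]2(F)F`. The step drawn here, read from left to right, is an addition of a singlet carbene to an alkene (cyclopropanation). C8 is the carbene carbon of `F[C:8]F`, and its only substituents are two fluorines. The alkene, `C[C:3]1=[CH:9]C1`, is a cyclopropene: a three-membered ring with the double bond C3-C9 inside it. C3 bears a methyl group, C9 bears one hydrogen, and the third ring atom is a methylene carbon bonded to both. The product, `C[C@@:3]12C[C@@H:9]1[C:8]2(F)F`, is a bicyclobutane: four ring carbons in two three-membered rings that share the bond C3-C9. One of those rings comes from the alkene; the new one is made of C3, C9 and C8. On the product side, C8-C3 and C8-C9 are new bonds. C3-C9 drops to a single bond, and no bond breaks. Each reaction energy is taken between the separate, relaxed molecules of the two sides; all energies are electronic energies in the gas phase; both levels are run on one set of geometries, from B3LYP-D3(BJ)/def2-SVP. For this step the calculation gives a reaction energy of -72.8 kcal/mol at B3LYP-D3(BJ)/def2-SVP and of -68.4 kcal/mol at ωB97M-V/def2-TZVP, a shift of +4.4 kcal/mol. Among the 134 steps counted for this class, the median shift is +5.1 kcal/mol, with eight of ten between +3.1 kcal/mol and +5.7 kcal/mol; this step, one of those counted, lies inside that span. With a further step of this class in hand, add 5.1 kcal/mol to the value at B3LYP-D3(BJ)/def2-SVP, and the result estimates that step's reaction energy at ωB97M-V/def2-TZVP, usually to within 2.0 kcal/mol (how far that span reaches from its median); the margin is on the shift between the two levels alone, not on how accurate either level is. This step by the rule: -72.8 kcal/mol plus 5.1 kcal/mol comes to -67.7 kcal/mol, where ωB97M-V/def2-TZVP gives -68.4 kcal/mol, a gap of 0.7 kcal/mol, inside the margin.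

How often such an estimate holds was counted on some computed cases of the class; for further cases it may hold less often.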